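Look at the bonds that have to be made and broken in this step, `[H]/N=C\[C:8](=N\[H])[C:2](=[O:7])[NH2:5]>>[O+:7]#[C-:2].[H]/N=C\[C:8](=N\[H])[NH2:5]`: C8-N5 has to be made, C2-C8 and C2-N5 have to be broken. Its class: steps of two public data sets, computed anew, in which bonds between the same elements form, break and change their order in the same pattern. What do you have on the left? One neutral molecule with no ring, a primary amide. Its carbonyl carbon is C2, with O7 joined to it by a double bond and the amino nitrogen N5 joined to it by a single bond. N5 carries two hydrogens. The third bond from C2 runs to C8. And what sits on C8? Besides C2, it bears a doubly bonded imine nitrogen with one hydrogen, and a second imine carbon, which carries one hydrogen and a doubly bonded nitrogen with its own hydrogen. C8 itself carries no hydrogen as drawn.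

What has to happen at C2? It gives up both of its neighbours other than O7: C2-C8 breaks and C2-N5 breaks. C8-N5 is the new bond, joining two atoms that were each bound to C2. In the same step, C2-O7 rises to a triple bond. N5 keeps its two hydrogens, and both imine units stay as drawn. What do you get? Two molecules. One is carbon monoxide, with a formal negative charge on C2 and a formal positive charge on O7. The other is an amidine, in which C8 now bears N5 in place of C2. And the saddle point? Three of the four labelled atoms form a ring there, and a bond that changes lies outside it. C2, C8 and N5 are those three atoms, and C2-O7 is the bond outside.

Electronic energies in the gas phase, barriers from the minimum at the reactant end of the path; both levels on geometries from B3LYP-D3(BJ)/def2-SVP. This step's barrier is 81.0 kcal/mol at M06-2X/def2-TZVP and 81.4 kcal/mol at ωB97M-V/def2-TZVP: it moves by +0.4 kcal/mol. Among the 58 steps of its class computed alike the median move is +0.1 kcal/mol; between -0.9 kcal/mol and +0.8 kcal/mol lie eight of ten: this step lies inside that span. A small median move, +0.1 kcal/mol: what counts on a next step of this class computed alike is the allowance, 1.0 kcal/mol around the barrier at M06-2X/def2-TZVP with the median added: it held in eight of ten or more of these steps. For this step the sum is 81.1 kcal/mol and the barrier at ωB97M-V/def2-TZVP 81.4 kcal/mol: 0.3 kcal/mol apart, within the allowance; taken as it is, the barrier at M06-2X/def2-TZVP misses that at ωB97M-V/def2-TZVP by 0.4 kcal/mol; this step is one of the 58 steps counted.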